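The forecaster thought of a ring that would give up dinitrogen and unfold into a diene. Let us put the reactant on the board: `COC[C@H:8]1[CH:2]=[CH:4][CH2:6][N:9]=[N:7]1`. We have a six-membered ring in which N9 and N7 are doubly bonded to each other, C2 and C4 are doubly bonded to each other, C6 is a methylene end and C8 carries the methoxymethyl group. On the other side of the arrow stand the diene `[CH2:6]=[CH:4]/[CH:2]=[CH:8]/COC` and dinitrogen `[N:9]#[N:7]`. C8-N7 and C6-N9 break, C8-C2 and C4-C6 rise to double bonds, C2-C4 drops to a single bond, and N9-N7 rises to a triple bond.

The forecaster expected a strongly exothermic step, since dinitrogen would be an exceptionally stable fragment to lose and the diene would be conjugated. The forecaster inferred an early transition state from that driving force. In such a transition state the two carbon-nitrogen bonds would be stretched only in part. The forecaster argued that a barrier would remain, since the ring would be an isolable minimum (a mistake, as simple rings of this kind ordinarily lose dinitrogen too readily to be isolated) and its carbon-nitrogen bonds would still have to break in part. The forecaster judged the height of that barrier by weighing these two considerations. The two ends of the ring should differ. The forecaster reasoned that the substituted carbon C8 would better stabilise developing radical or allylic character. C8-N7 should therefore be the longer bond at the transition state, and C6-N9 should trail it. Both lengths should still stop short of full rupture.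

Now we turn to the calculation, and we begin with its convention: the level is ωB97M-V/def2-TZVP//B3LYP-D3(BJ)/def2-SVP in the gas phase and the energies are given in electronic energy, unless something else is named; a barrier is counted from the reactant at its lowest located minimum. Across the whole step, we get a reaction energy in electronic energy between the separate, relaxed molecules of the two sides at ωB97M-V/def2-TZVP//B3LYP-D3(BJ)/def2-SVP in the gas phase that comes to -36.5 kcal/mol. For the climb to the saddle point, on the geometries optimised at B3LYP-D3(BJ)/def2-SVP, the saddle point's and those of the minima on both sides, the barrier in electronic energy above the reactant at its lowest located minimum in the gas phase comes to 8.4 kcal/mol at B3LYP-D3(BJ)/def2-SVP, 7.6 kcal/mol at B3LYP-D3(BJ)/6-31G(d), 13.7 kcal/mol at ωB97X-D/def2-SVP, 12.0 kcal/mol at ωB97X-D/def2-TZVP and 11.6 kcal/mol at ωB97M-V/def2-TZVP. The blind forecast of 24.0 kcal/mol for the barrier in electronic energy above the reactant at its lowest located minimum at ωB97M-V/def2-TZVP//B3LYP-D3(BJ)/def2-SVP in the gas phase came out 12.4 kcal/mol too high. Does the medium move that climb? Going from the gas phase to the SMD (solvation model based on density) continuum model of toluene at B3LYP-D3(BJ)/def2-SVP, in electronic energy, raises the barrier, counted from the reactant at its lowest located minimum, by 1.2 kcal/mol. Going from the gas phase to the SMD (solvation model based on density) continuum model of acetonitrile at B3LYP-D3(BJ)/def2-SVP, in electronic energy, raises the barrier, counted from the reactant at its lowest located minimum, by 2.2 kcal/mol.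

Now the saddle point itself, one breaking bond at a time. At the substituted end of the ring we have C8-N7 measuring 1.52 Å at the reactant end of the path and C8-N7 measuring 1.85 Å at the transition state. The forecast of 2.22 Å for C8-N7 came out 0.37 Å too long. At the methylene end we have C6-N9 measuring 1.51 Å at the reactant end of the path and C6-N9 measuring 1.80 Å at the transition state. The forecast of 2.05 Å for C6-N9 came out 0.25 Å too long. Setting the two side by side, C8-N7 at the transition state, 1.85 Å, is longer than C6-N9, 1.80 Å.

To ask how far these bonds have come, we need one more convention: bond orders are Wiberg bond orders in the IAO basis and charges are IAO charges, at B3LYP-D3(BJ)/def2-SVP. The two breaking bonds carry a bond order of 0.57 for C8-N7 at the transition state and a bond order of 0.61 for C6-N9. The ring carbons show a bond order of 1.27 for C8-C2, a bond order of 1.27 for C4-C6 and a bond order of 1.59 for C2-C4. Between the nitrogens we find a bond order of 2.34 for N9-N7. In terms of progress, C8-N7 has made 39% of its change in bond order, and C6-N9 has made 36% of its change in bond order. At the transition state, C8-N7 and C6-N9 are about equally far along, with a synchronicity of 0.95 at the transition state. On the carbon side of the break we have -0.07 e on C8 at the reactant end of the path and -0.09 e on C8 at the transition state. Its nitrogen partner has -0.11 e on N7 at the reactant end of the path and -0.09 e on N7 at the transition state. The path has a single stage, and along the path C8-N7 and C6-N9 change together.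

Last comes the question of where the saddle point sits between the two ends. On average the two breaking bonds stand at 37% of their change in bond order at the transition state. The blind forecast that the transition state would be early holds: the transition state is early.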